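I start at the reactant end, with the two molecules as drawn. On the left stand `C[C:8]#[C:6]C` and `N#CC[S:4][OH:2]`. On the right stands `C/[CH:8]=[C:6](\C)[S@@:4](CC#N)=[O:2]`. The step drawn here, read from left to right, is a syn addition of a sulfenic acid to an alkyne over five centres, giving the vinyl sulfoxide.

I read the labels now. C6 and C8 are the two alkyne carbons, and each of them carries a methyl group. C8-C6 is a triple bond on the left. In the other molecule, S4 carries O2 and a methylene, and the methylene carries the cyano group. H2 is bonded to O2. S4 has no bond to either alkyne carbon on this side.

Now the right side. The former H2 is bonded to C8. S4 is bonded to C6, and it keeps O2 and the methylene. C8-C6 is a double bond here, and S4-O2 has gone from a single to a double bond as drawn. So each alkyne carbon takes one new partner. H2 leaves O2 and ends on C8. I write the changes down plainly. C8-H2 forms. C6-S4 forms. O2-H2 breaks. That makes two bonds that form and one that breaks. I count the five centres: C8, C6, S4, O2 and H2. I commit to following those three bonds along the path.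

I need a common footing for the numbers. What follows is electronic energy at B3LYP-D3(BJ)/def2-SVP in the gas phase, with each barrier counted from the complex of the two partners, wherever nothing else is named. Bond orders are Wiberg bond orders in the IAO basis and charges are IAO charges.

I begin with the three distances, C8-H2, C6-S4 and O2-H2. In the calculation, 3% of the way along the stretch of the path in which the bonds change, the electronic energy at B3LYP-D3(BJ)/def2-SVP in the gas phase lies 12.1 kcal/mol above the complex of the two partners; C8-H2 measures 1.86 Å (bond order 0.09), C6-S4 measures 2.77 Å (0.07), O2-H2 measures 1.00 Å (0.77).

Where does the transition state lie? 37% of the stretch of the path in which the bonds change lies before the transition state. I take its height now. The saddle point carries a barrier that comes to 23.2 kcal/mol in electronic energy above the complex of the two partners at B3LYP-D3(BJ)/def2-SVP in the gas phase. Beside it stands a barrier that comes to 26.5 kcal/mol in electronic energy above the complex of the two partners at ωB97M-V/def2-TZVP//B3LYP-D3(BJ)/def2-SVP in the gas phase. The path has a single stage.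

Now I turn to the order of the bonds. Do O2-H2 and C8-H2 change together, or one after the other? Along the path O2-H2 and C8-H2 change together. And are those two level at the saddle point? At the transition state, O2-H2 and C8-H2 are about equally far along. Where does C6-S4 reach half of its change? C6-S4 reaches half of its change at 43% of the stretch of the path in which the bonds change. How far have the bond changes come at the transition state? Judged by how far the bond changes have come at the transition state, 42% on average (under 40% early, over 60% late), the transition state is central; the per cent of the stretch says where it lies on the way, which is another measure.

Then I return to C8-H2, C6-S4 and O2-H2. On the computed path, 75% of the way along the stretch of the path in which the bonds change, the electronic energy at B3LYP-D3(BJ)/def2-SVP in the gas phase lies 6.3 kcal/mol above the complex of the two partners; C8-H2 measures 1.11 Å (bond order 0.82), C6-S4 measures 2.10 Å (0.70), O2-H2 measures 1.74 Å (0.10). The path goes on beyond the point at 75% of that stretch: the energy there is still 17.5 kcal/mol above the minimum at the product end of the path. The calculation gives a reaction energy that comes to -11.2 kcal/mol in electronic energy between the minima at the two ends of the path at B3LYP-D3(BJ)/def2-SVP in the gas phase. Oxidised sulfur needs a larger basis than def2-SVP. This step's reaction energy is better taken from ωB97M-V/def2-TZVP, which on the same geometries gives -18.3 kcal/mol.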